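A: Take the forecaster's first thought on seeing the structures. Here they are: `CC[C:3](/[CH:9]=[N:8]/c1cccc(C#N)c1)=[N+:5]=[N-:1]>>CC[c:3]1[cH:9][n:8](-c2cccc(C#N)c2)[n:1][n:5]1`.

B: What kind of step is it?

A: The step drawn here, read from left to right, is a ring closure of an alpha-diazoimine to a 1,2,3-triazole.

B: And what can be read off the drawing?

A: C3 carries the ethyl group and the diazo group, whose end atom is N1. C3 is bonded to C9, the imine carbon, and N8 carries the aryl ring with its cyano group. The new bond N8-N1 forms in this step, and the product ring has five atoms. The forecaster reasoned that N1 would attack N8, which is probably mistaken: in the usual picture the lone pair of N8 attacks N1. It pictured six electrons spread over the chain during the closure.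

B: What did it make of the substituents?

A: It judged that the ethyl group should change little. On the probably mistaken premise that N8 is the atom attacked, it reasoned that the cyano group would make N8 somewhat more electrophilic and ease the attack. It also expected a cost from the aryl ring twisting out of plane, and it thought these effects would roughly cancel.

B: And the shape of the transition state?

A: The forecaster pictured a roughly planar five-membered arrangement. It reasoned that the chain would already hold the two ends close. It expected the new bond to be still long at the saddle point.

B: Did the energy of the whole step enter?

A: The forecaster expected a strongly downhill step, and it reasoned that this would place the transition state toward the reactant side.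

B: So what did it commit to?

A: It expected an early transition state, and it guessed one figure for the barrier and one for the N8-N1 distance.

B: Now the calculation. What sort of stationary point does it find?

A: The calculation locates a saddle point with a single imaginary frequency of 165i cm-1, and the path has a single stage.

B: How long is the forming bond there?

A: The optimised structure has N8-N1 at 2.27 Å at the transition state. The forecast of 2.05 Å for N8-N1 proved 0.22 Å too short.

B: And in the closed ring?

A: That end of the path has N8-N1 at 1.35 Å at the product end of the path.

B: Which other quantities describe the saddle point?

A: By bond order is meant the Wiberg bond order in the IAO basis, by charge the IAO charge, at B3LYP-D3(BJ)/def2-SVP. The new bond stands at an N8-N1 bond order of 0.31 at the transition state, and N8-N1 has covered 21% of the way to its product bond order. Along the chain the calculation has a C9-C3 bond order of 1.25, an N8-C9 bond order of 1.61 and an N5-N1 bond order of 2.23.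

B: Which charges do the two reacting nitrogens carry?

A: Here come -0.31 e on N8 at the reactant end of the path and -0.27 e on N8 at the transition state. The other nitrogen shows -0.07 e on N1 at the reactant end of the path and -0.03 e on N1 at the transition state.

B: Where on the path does the transition state stand?

A: The blind forecast that the transition state would be early holds: the transition state is early.

B: Now the energies.

A: One convention for all of them: unless the sentence names something else, read every energy as free energy (low modes after Grimme, 1 M) at PBE0-D3(BJ)/def2-TZVP on geometries from B3LYP-D3(BJ)/def2-SVP in the gas phase and every barrier as measured from the minimum at the reactant end of the path. The closure has a reaction energy of -20.2 kcal/mol at PBE0-D3(BJ)/def2-TZVP//B3LYP-D3(BJ)/def2-SVP in the gas phase, in free energy (low modes after Grimme, 1 M), between the minima at the two ends of the path.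

B: Does the surrounding medium move the barrier?

A: At B3LYP-D3(BJ)/def2-SVP, in electronic energy, the SMD (solvation model based on density) continuum model of acetonitrile in place of the gas phase moves the barrier, counted from the minimum at the reactant end of the path, by 0.2 kcal/mol: the two values count as about the same. At B3LYP-D3(BJ)/def2-SVP, in electronic energy, the SMD (solvation model based on density) continuum model of toluene in place of the gas phase moves the barrier, counted from the minimum at the reactant end of the path, by 0.3 kcal/mol: the two values count as about the same.

B: And the height itself?

A: Level after level on the same structures (the saddle point and the minima on both sides, from B3LYP-D3(BJ)/def2-SVP), the barrier in free energy (low modes after Grimme, 1 M) above the minimum at the reactant end of the path in the gas phase reads 7.7 kcal/mol at B3LYP-D3(BJ)/def2-SVP, 9.0 kcal/mol at B3LYP-D3(BJ)/def2-TZVP, 9.8 kcal/mol at ωB97M-V/def2-TZVP, 10.5 kcal/mol at ωB97X-D/def2-TZVP and 8.9 kcal/mol at PBE0-D3(BJ)/def2-TZVP. The blind forecast of 15.0 kcal/mol for the barrier in free energy (low modes after Grimme, 1 M) above the minimum at the reactant end of the path at PBE0-D3(BJ)/def2-TZVP//B3LYP-D3(BJ)/def2-SVP in the gas phase proved 6.1 kcal/mol too high.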